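Look at what sits on the reacting atoms in `O=c1o[cH:4][cH:9][cH:6][c:1]1C(F)(F)F.CC(C)(C)[C:7]#[CH:8]>>CC(C)(C)[C:7]1=[CH:8][C@H:4]2OC(=O)[C@:1]1(C(F)(F)F)[CH:6]=[CH:9]2`. C1 carries the trifluoromethyl group and is bonded to the carbonyl carbon of the ring. C4, at the other end of the reacting stretch, is bonded to the ring oxygen and carries a hydrogen. On the alkyne, C7 bears the tert-butyl group and C8 bears a hydrogen.

The step drawn here, read from left to right, is a Diels-Alder reaction of a 2-pyrone with an alkyne.

What has to change? C1-C7 and C4-C8 are the two new bonds. C6-C9 rises to a double bond, while C1-C6 and C9-C4 drop to single bonds and C7-C8 drops from a triple to a double bond.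

What would you predict from the drawing alone? The forecaster reasoned that the pyrone would give up some stabilisation on puckering toward the bicyclic shape. It reasoned that the alkyne would have to bend considerably at the transition state. The forecaster judged the electronic match between the electron-poor pyrone and the weakly electron-rich alkyne to be moderate. It argued that joining C1 to C7 would put the two large groups on adjacent carbons and cost energy at the transition state. From these costs the forecaster concluded that the barrier should lie above that of an activated alkene partner. For the overall energy, the forecaster reasoned that trading two pi bonds for two sigma bonds should pay well. It expected the bicyclic framework, the lost pyrone stabilisation and the two groups on adjacent carbons to take back some of that gain.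

So how high is the barrier? Barriers are counted from the separated molecules; unless something else is named they are given in electronic energy, in the gas phase, at ωB97M-V/def2-TZVP//B3LYP-D3(BJ)/def2-SVP. The calculation gives a 26.0 kcal/mol barrier in electronic energy above the separated molecules at ωB97M-V/def2-TZVP//B3LYP-D3(BJ)/def2-SVP in the gas phase. The blind forecast of 29.0 kcal/mol for the barrier in electronic energy above the separated molecules at ωB97M-V/def2-TZVP//B3LYP-D3(BJ)/def2-SVP in the gas phase was 3.0 kcal/mol too high.

Where do you count from? Start at the complex of the two partners and you have a 31.1 kcal/mol barrier in electronic energy above the complex of the two partners at ωB97M-V/def2-TZVP//B3LYP-D3(BJ)/def2-SVP in the gas phase.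

You can compare the two zeros at the level of the geometries as well. Counted from the complex of the two partners the barrier in electronic energy at B3LYP-D3(BJ)/def2-SVP in the gas phase is 7.5 kcal/mol higher than counted from the separated molecules. Keep basis-set superposition in mind: with a double-zeta basis, partners that sit close use each other's basis functions, so the complex and the saddle point both come out a few kcal/mol too low relative to the separated molecules.

Now keep the structures and change the method. On the geometries optimised at B3LYP-D3(BJ)/def2-SVP, the saddle point's and those of the minima on both sides, the barrier in electronic energy above the separated molecules in the gas phase comes to 18.9 kcal/mol at B3LYP-D3(BJ)/def2-SVP, 27.2 kcal/mol at B3LYP/6-31G(d), 24.0 kcal/mol at M06-2X/6-311+G(d,p), 26.5 kcal/mol at M06-2X/def2-TZVP and 26.0 kcal/mol at ωB97M-V/def2-TZVP. Seen from the geometry's own level, going from B3LYP-D3(BJ)/def2-SVP to B3LYP/6-31G(d)//B3LYP-D3(BJ)/def2-SVP, in electronic energy in the gas phase, raises the barrier, counted from the separated molecules, by 8.3 kcal/mol. Next in the same comparison, going from B3LYP-D3(BJ)/def2-SVP to M06-2X/6-311+G(d,p)//B3LYP-D3(BJ)/def2-SVP, in electronic energy in the gas phase, raises the barrier, counted from the separated molecules, by 5.1 kcal/mol. Finally, going from B3LYP-D3(BJ)/def2-SVP to M06-2X/def2-TZVP//B3LYP-D3(BJ)/def2-SVP, in electronic energy in the gas phase, raises the barrier, counted from the separated molecules, by 7.6 kcal/mol.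

Where does the step lead? The path ends with a -27.0 kcal/mol reaction energy in electronic energy between the minima at the two ends of the path at ωB97M-V/def2-TZVP//B3LYP-D3(BJ)/def2-SVP in the gas phase. You also have a -23.7 kcal/mol reaction energy in electronic energy between the minima at the two ends of the path at B3LYP-D3(BJ)/def2-SVP in the gas phase. Next comes a -32.1 kcal/mol reaction energy in electronic energy between the separate, relaxed molecules of the two sides at ωB97M-V/def2-TZVP//B3LYP-D3(BJ)/def2-SVP in the gas phase. The blind forecast of -19.0 kcal/mol for the reaction energy in electronic energy between the separate, relaxed molecules of the two sides at ωB97M-V/def2-TZVP//B3LYP-D3(BJ)/def2-SVP in the gas phase was 13.1 kcal/mol too high.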